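Bonds to make and break, by label, in `C[C:9](N)([NH2:2])[C@@H:3](C)[CH:7]=O>>C/[C:9](N)=[CH:3]\C.O=[CH:7][NH2:2]`: N2-C7 forms, C3-C7 breaks and C9-N2 breaks, while C9-C3 rises to a double bond. The steps of one class all share one pattern of changing bonds between the same elements; in this step a carbon-nitrogen bond forms, a carbon-carbon bond breaks, a carbon-nitrogen bond breaks and a carbon-carbon single bond becomes a double bond; the members are steps that start from one molecule, taken from two public data sets and computed anew. For the class it counts which bonds change and which of them share an atom, nothing else in the molecule; no member has more than 10 non-hydrogen atoms.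

The reactant `C[C@@H:3]([CH:7]=O)[C:9](C)(N)[NH2:2]` is a single open-chain molecule, an aldehyde with two amino groups on one carbon. That carbon is C9, which carries a methyl group, the amino group N2, an unlabelled amino group and C3. C3 is a stereocentre as drawn, with one hydrogen, a methyl group, C9 and the aldehyde carbon C7. C7 carries one hydrogen and the carbonyl oxygen, and N2 carries two hydrogens. At the saddle point, N2, C7, C3 and C9 form a ring of four atoms. The products are two separate molecules. One is the enamine `C/[CH:3]=[C:9](\C)N`, where C9 bears its methyl group and the unlabelled amino group, C3 bears its hydrogen and methyl group, and the two methyl groups stand cis across the new double bond. The other is formamide, `[NH2:2][CH:7]=O`, where C7 now bears N2 along with its hydrogen and carbonyl oxygen.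

Barriers from the minimum at the reactant end of the path, in electronic energy, in the gas phase, on geometries optimised at B3LYP-D3(BJ)/def2-SVP. This step's barrier reads 43.8 kcal/mol at M06-2X/def2-TZVP and 42.6 kcal/mol at ωB97M-V/def2-TZVP, a move by -1.2 kcal/mol. For that change the class's median is +0.1 kcal/mol over 419 steps computed alike; eight of ten lie between -1.2 kcal/mol and +1.2 kcal/mol; this step lies at the lower edge of that span. A small median move, +0.1 kcal/mol: the allowance is what to mind; for a next step computed alike expect the barrier at ωB97M-V/def2-TZVP within 1.3 kcal/mol of its barrier at M06-2X/def2-TZVP plus the class's median: in the class itself that held for eight of ten or more of the steps. If nothing is added, this step's barrier at M06-2X/def2-TZVP is 1.2 kcal/mol off the one at ωB97M-V/def2-TZVP; adding the median gives 43.9 kcal/mol and leaves 1.3 kcal/mol: within the allowance; for this one step adding the median widens the miss. This step is itself among the 419 steps counted.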